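Which groups sit at the reacting atoms of this step, and what does the drawing make of them?

Start from the drawing itself, `[CH:2]#[N+:7][CH2-:4].CC[C:9]#[C:3]C(=O)OC>>CC[C:9]1=[C:3](C(=O)OC)[CH2:4][N:7]=[CH:2]1`. As drawn, from left to right, this step is a 1,3-dipolar cycloaddition of a nitrile ylide to an alkyne.

On the left stand two molecules. The first is a chain of three heavy atoms: C2 carries one hydrogen and is triply bonded to N7, which bears the formal positive charge, and N7 is singly bonded to C4, a methylene end that bears the formal negative charge. The second is an alkyne with a triple bond between C9 and C3. An ethyl group sits on C9, and a methyl ester group sits on C3, attached through its carbonyl carbon. On the right stands one neutral molecule, a five-membered ring that holds one nitrogen atom. Two bonds are new: C2-C9 forms, joining the hydrogen-bearing end of the chain to the ethyl-bearing alkyne carbon, and C4-C3 forms, joining the methylene end to the ester-bearing alkyne carbon. No bond is gone outright. In the product, C9 and C3 share a double bond, C2 and N7 share a double bond as well, and the formal charges are gone.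

A reaction energy is the difference between the separate, relaxed molecules of the two sides; the comparison is of electronic energies in the gas phase; both levels are run on one set of geometries, from B3LYP-D3(BJ)/def2-SVP. The reaction energy of this step is -95.0 kcal/mol at M06-2X/def2-TZVP, -99.5 kcal/mol at ωB97M-V/def2-TZVP: the reaction energy shifts by -4.5 kcal/mol. Within the class, over 296 counted steps, the same change of level shifts the reaction energy by -4.8 kcal/mol in the median, by -5.7 kcal/mol to -4.2 kcal/mol in eight of ten; among those counted, this step lies inside that span. With a further step of this class in hand, its reaction energy at M06-2X/def2-TZVP less 4.8 kcal/mol stands for the one at ωB97M-V/def2-TZVP, usually to within 0.9 kcal/mol, that span's farthest reach from its median; that margin is on the change of level alone. This step by the rule: -95.0 kcal/mol less 4.8 kcal/mol comes to -99.8 kcal/mol; at ωB97M-V/def2-TZVP the calculation gives -99.5 kcal/mol, 0.3 kcal/mol away, inside the margin.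

How often such an estimate holds was counted on some computed cases of the class; for further cases it may hold less often.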